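Start at the reactant end, with every bond still as drawn. The starting material is `C[CH-:6]/[NH+:7]=[N:9]\[CH:5](C)C`. C6 is a carbon with a formal negative charge; it carries a methyl group and one hydrogen of its own. Next to it is N7, which carries a hydrogen and a formal positive charge and is drawn with a double bond to N9. N9 is joined to C5, the central carbon of an isopropyl group, and C5 holds the hydrogen H5.

The product is `C[CH2:6][NH:7][N:9]=[C:5](C)C`. Here the former H5 sits on C6, which has become the methylene carbon of an ethyl group. C5 has given up its hydrogen and is drawn with a double bond to N9. The formal charges are gone.

So the bookkeeping is short. C5-H5 breaks. C6-H5 forms. In the drawings C5-N9 rises to a double bond and N7-N9 drops to a single bond. The atoms that take part are H5, C5, N9, N7 and C6, so the hydrogen travels across a ring of five atoms from one carbon end of the chain to the other.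

Three questions are open for somebody who wants to picture this transfer. Does H5 leave C5 and then arrive at C6, or do the two events run as one? Where along the way is the top of the hill? And how high is that top?

Two conventions are needed for what comes next. For the energies, energies are given in electronic energy at B3LYP-D3(BJ)/def2-SVP in the gas phase, unless something else is named, and a barrier is counted from the minimum at the reactant end of the path. For the bonding, the bond orders are of Wiberg's kind, in the IAO basis.

Look at H5 where the stretch of bond changes opens, and ask which carbon holds it and how wide the gap to the other carbon is. The calculation finds that at 1% of the stretch of the path in which the bonds change the electronic energy at B3LYP-D3(BJ)/def2-SVP in the gas phase is 13.1 kcal/mol above the minimum at the reactant end of the path, with C6-H5 at 2.09 Å (bond order 0.07), C5-H5 at 1.13 Å (0.87).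

The next thing to watch is the pair of bonds to H5 as the hydrogen crosses. On the question of their order, the calculation says that along the path C5-H5 and C6-H5 change together.

Where is the summit? According to the calculation, the transition state lies at 51% of the stretch of the path in which the bonds change. It is worth a look at how H5 is shared between its two carbons at that place: at 51% of the stretch of the path in which the bonds change the electronic energy at B3LYP-D3(BJ)/def2-SVP in the gas phase is 28.9 kcal/mol above the minimum at the reactant end of the path, with C6-H5 at 1.55 Å (bond order 0.43), C5-H5 at 1.44 Å (0.49).

Now the height of the hill, which is the number a chemist asks for when weighing such a hydrogen shift. The calculation gives a 28.9 kcal/mol barrier in electronic energy above the minimum at the reactant end of the path at B3LYP-D3(BJ)/def2-SVP in the gas phase. With the energy taken again on the same geometries, it gives a 28.6 kcal/mol barrier in electronic energy above the minimum at the reactant end of the path at ωB97M-V/def2-TZVP//B3LYP-D3(BJ)/def2-SVP in the gas phase.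

What remains is the far side, where the thing to check is whether H5 has settled on C6 and how wide the gap back to C5 has become. By the calculation, at 100% of the stretch of the path in which the bonds change the electronic energy at B3LYP-D3(BJ)/def2-SVP in the gas phase is 2.9 kcal/mol above the minimum at the reactant end of the path, with C6-H5 at 1.12 Å (bond order 0.89), C5-H5 at 2.09 Å (0.05).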